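What can be read off the drawing alone? The reactant `C=N[C:1](/C=[C:6](/C)[CH2:5][OH:3])=[O:8]` has a carbonyl carbon, C1, that carries an imine nitrogen on one side and an alkene carbon on the other. The other end of that alkene is C6, which bears a methyl group and the hydroxymethyl carbon C5. C5 is bonded to O3, and O3 holds the hydrogen H3. The carbonyl oxygen is O8.

Which bonds must change to reach `[CH2:5]=[O:3]` and `C=N[C:1]1([OH:8])C=[C:6]1C`? C1-C6 forms and so closes a ring of three carbons. O8-H3 forms. C5-C6 breaks, which sets formaldehyde free. O3-H3 breaks. The reacting atoms form a ring of six atoms at the transition state.

What would one expect from this alone? The forecaster reasoned that the three-membered product ring costs much and that the conjugation of carbonyl and alkene would be given up. It reasoned that the release of a small molecule would not make up for this, so it expected a transition state that is late. On the sequence, the forecaster thought that the hydroxyl hydrogen is the most mobile part, so that O3-H3 should stretch first. The contact O8-H3 was expected to become short only once the ring closure had come along. The forecaster concluded that the hydrogen motion would lead and the heavy atoms would follow, so that the path should run in two stages through a single transition state.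

Before any number is quoted, what do the numbers mean? On the energies: unless something else is named, an energy here is an electronic energy at B3LYP-D3(BJ)/def2-SVP in the gas phase, and a barrier is counted from the minimum at the reactant end of the path. On the bonds: bond orders are Wiberg bond orders in the IAO basis.

Where do the hydrogen and the carbon skeleton stand near the start of the stretch? The calculation gives a point to look at: at 26% of the stretch of the path in which the bonds change the electronic energy at B3LYP-D3(BJ)/def2-SVP in the gas phase is 66.4 kcal/mol above the minimum at the reactant end of the path, with C1-C6 at 2.14 Å (bond order 0.09), O8-H3 at 1.42 Å (0.21), C5-C6 at 2.17 Å (0.69), O3-H3 at 1.03 Å (0.64).

The next thing to know is where the top of the path lies. According to the calculation, the transition state comes at 58% of the stretch of the path in which the bonds change. On the position: the blind forecast that the transition state would be late holds: judged by how far the bond changes have come, the transition state is late.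

How high is that top? The calculation gives a barrier of 82.4 kcal/mol in electronic energy above the minimum at the reactant end of the path at B3LYP-D3(BJ)/def2-SVP in the gas phase. A second method on the same geometry gives a barrier of 85.6 kcal/mol in electronic energy above the minimum at the reactant end of the path at ωB97M-V/def2-TZVP//B3LYP-D3(BJ)/def2-SVP in the gas phase. On the height: the blind forecast of 55.0 kcal/mol for the barrier in electronic energy above the minimum at the reactant end of the path at B3LYP-D3(BJ)/def2-SVP in the gas phase came out 27.4 kcal/mol too low.

Now the sequence, which has to be asked bond by bond. For the two bonds to hydrogen, the calculation finds that O3-H3 reaches half of its change at 34% of the stretch of the path in which the bonds change, and that O8-H3 reaches half of its change at 34% of that stretch. On these two bonds: the blind forecast that O3-H3 would change before O8-H3 along the path does not hold: along the path O3-H3 and O8-H3 change together.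

What of the ring closure? The calculation finds that C1-C6 reaches half of its change at 69% of the stretch of the path in which the bonds change. Set against the hydrogen's arrival on the carbonyl oxygen, along the path C1-C6 lags behind O8-H3. The blind forecast that O8-H3 would become short only once the ring closure had come along therefore does not hold. Set against the departure of formaldehyde, along the path C1-C6 lags behind C5-C6.

Does this make separate stages? On the shape of the path: the blind forecast that the path would run in two stages does not hold: along the path the bonds change in one stage.

What remains to be checked is the product end, where the three-membered ring and the departing formaldehyde are to be looked at: at 99% of the stretch of the path in which the bonds change the electronic energy at B3LYP-D3(BJ)/def2-SVP in the gas phase is 75.6 kcal/mol above the minimum at the reactant end of the path, with C1-C6 at 1.66 Å (bond order 0.76), O8-H3 at 0.98 Å (0.79), C5-C6 at 2.68 Å (0.05), O3-H3 at 1.88 Å (0.06).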